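Notes to self, reading the groups off the drawing. On the nitrone `CC(=O)/[CH:9]=[N+:7](/C)[O-:6]`, C9 carries one hydrogen and an acetyl group, whose carbonyl carbon is bonded directly to C9, and N7 carries a methyl group beside O6. On the alkyne `C[C:2]#[C:4]CO`, C2 carries a methyl group and C4 a hydroxymethyl group, whose alcohol oxygen stands one carbon away from C4. The two alkyne ends bear different groups, and that matters for keeping the labels straight. The whole step as drawn: `CC(=O)/[CH:9]=[N+:7](/C)[O-:6].C[C:2]#[C:4]CO>>CC(=O)[C@H:9]1[N:7](C)[O:6][C:4](CO)=[C:2]1C`.

The step drawn here, read from left to right, is a 1,3-dipolar cycloaddition of a nitrone to an alkyne.

The nitrone brings three reacting atoms in a row: C9, N7 and O6. C9 is double-bonded to N7. N7 bears the formal positive charge, and O6 bears the formal negative charge, with N7 as its one bonding partner. The alkyne brings two reacting atoms, C2 and C4, joined by the triple bond.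

Two bonds form: C9-C2 and O6-C4. C9 therefore becomes bonded to the alkyne carbon with the methyl group, and O6 to the alkyne carbon with the hydroxymethyl group. No bond is drawn as breaking outright. C9-N7 drops to a single bond, and C2-C4 goes from triple to double.

The product has a five-membered ring, running C9, N7, O6, C4, C2 and back to C9. Both formal charges are gone from the drawing, and N7 is neutral, with single bonds to C9, O6 and its methyl group. C9 now has four different substituents: its hydrogen, the acetyl group, N7 and C2. The product is drawn with one defined configuration at that centre. The ring double bond C2-C4 has the methyl group on C2, while C4 has the hydroxymethyl group and O6. The acetyl, methyl and hydroxymethyl groups are drawn unchanged on both sides of the arrow, each on the same atom it started on.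

At the saddle point the reacting atoms form a ring of five atoms, and in this transition state the acetyl group's carbonyl is s-trans to the reacting C9-N7 double bond.

Energies are electronic, at B3LYP-D3(BJ)/def2-SVP in the gas phase, counted from the complex of the two partners; how far a bond has come means the share made of its change in Wiberg bond order between the path's two ends. This step's barrier is 20.5 kcal/mol and its reaction energy -30.9 kcal/mol. The saddle point in numbers: C9-C2 2.13 Å (bond order 0.37) and O6-C4 2.13 Å (bond order 0.32). At the saddle point the two forming bonds have come 34% of their way on the mean; its class, 223 steps computed alike, has a median of 31%, with eight of ten from 28% to 33%: this step lies at the upper edge of that span, within a point of its end. Up to a reaction energy of -43.3 kcal/mol, their median, these steps make up the more downhill half, with saddle points at a median of 29%; the other half at 32%: in this class the bonds have come less far at the saddle points of the more downhill steps; this step is of the less downhill half. Its class beside two others computed alike, in the order of their median reaction energies; each gives that median and the median of how far the bonds have come at the saddle points: this step's own class, 223 steps: -43.3 kcal/mol, 31%; 162 steps of the kind a [3,3]-sigmatropic rearrangement of an allylic cyanate or thiocyanate to an isocyanate or isothiocyanate: -29.8 kcal/mol, 38%; 408 steps of the kind a cheletropic loss of sulfur dioxide from a 3-sulfolene to a diene: +1.1 kcal/mol, 54%. In this step's class the bonds have come within 3 points of the class's median in eight of ten or more of the steps: so much to allow for on a next step of the class; less far the more downhill that next step is. At the more reliable ωB97M-V/def2-TZVP the median reaction energy for the cheletropic loss of sulfur dioxide from a 3-sulfolene to a diene would be about +14 kcal/mol in place of +1.1 kcal/mol.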